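What happens in this step, `[cH:9]1[cH:8][n:1][n:10][cH:6][n:5]1.C=CC[CH:3]=[CH2:7]>>C=CC[C@@H:3]1[C@H:6]2[N:10]=[N:1][C@H:8]([CH:9]=[N:5]2)[CH2:7]1`, and how high is the climb?

Start with what sits on the reacting atoms. The ring partner, `[cH:9]1[cH:8][n:1][n:10][cH:6][n:5]1`, has six atoms, three of them nitrogen. C6 stands between two nitrogens, N10 and N5, while C8 stands between N1 and C9. The other partner, `C=CC[CH:3]=[CH2:7]`, holds two double bonds. Its reacting double bond is C7-C3. C3 carries a methylene group that leads on to the second double bond, and C7 is a methylene end. Two bonds form: C8-C7 and C6-C3. C7-C3 drops to a single bond, N1-N10 rises to a double bond and C9-N5 rises to a double bond, and the ring bonds C8-N1, N10-C6, C9-C8 and C6-N5 each drop to a single bond.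

As drawn, from left to right, this step is a Diels-Alder reaction of an azine with an alkene.

The forecaster reasoned that C6 would be the stronger electrophile because two nitrogens flanked it, while C8 would have only one. It expected C6-C3 to change before C8-C7. The forecaster reasoned from the modest donor power of a plain alkyl alkene to a figure for the barrier. The forecaster judged that a moderate driving force would put the transition state at a central position. It expected a single stage of bond change with no discrete intermediate.

A word on the numbers: unless something else is named, barriers are counted from the complex of the two partners and given in electronic energy, in the gas phase, at B3LYP-D3(BJ)/def2-SVP. Likewise, bond orders are Wiberg bond orders in the IAO basis and charges are IAO charges.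

Keep your eye on C8-C7 and C6-C3: the point at 23% of the stretch of the path in which the bonds change has an electronic energy at B3LYP-D3(BJ)/def2-SVP in the gas phase of 14.1 kcal/mol above the complex of the two partners, with 2.43 Å for C8-C7 (bond order 0.13), 2.46 Å for C6-C3 (0.12).

Where does the transition state lie? The transition state is reached at 53% of the stretch of the path in which the bonds change. The blind forecast that the transition state would be central holds: judged by how far the bond changes have come at the transition state, 41% on average (under 40% early, over 60% late), the transition state is central; the per cent of the stretch says where it lies on the way, which is another measure.

How high is the top of the climb? The calculation gives a 22.7 kcal/mol barrier at ωB97M-V/def2-TZVP//B3LYP-D3(BJ)/def2-SVP in the gas phase, in electronic energy, above the complex of the two partners, beside a 20.3 kcal/mol barrier at B3LYP-D3(BJ)/def2-SVP in the gas phase, in electronic energy, above the complex of the two partners. The blind forecast of 29.0 kcal/mol for the barrier in electronic energy above the complex of the two partners at B3LYP-D3(BJ)/def2-SVP in the gas phase lies 8.7 kcal/mol over the calculated value.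

Do the two new bonds change together or one after the other? C8-C7 and C6-C3 are about equally far along at the transition state. C8-C7 has made half of its change by 57% of the stretch of the path in which the bonds change, and C6-C3 has made half of its change by 60% of that stretch. As for the sequence of these two bonds, the blind forecast that C6-C3 would change before C8-C7 along the path stays open: the calculation does not settle it.

Back to C8-C7 and C6-C3: the point at 74% of the stretch of the path in which the bonds change has an electronic energy at B3LYP-D3(BJ)/def2-SVP in the gas phase of 13.4 kcal/mol above the complex of the two partners, with 1.90 Å for C8-C7 (bond order 0.70), 1.96 Å for C6-C3 (0.65). The path goes on beyond the point at 74% of that stretch: the energy there is still 25.9 kcal/mol above the minimum at the product end of the path. The step has a reaction energy of -12.5 kcal/mol at B3LYP-D3(BJ)/def2-SVP in the gas phase, in electronic energy, between the minima at the two ends of the path.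

The blind forecast that the path would run in one stage holds: along the path the bonds change in one stage.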